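Start with the drawing, `N#CC[C@H:8]1[CH2:9][O:1][C:7]1=O`, and tell me which groups sit on the reacting atoms. C8 carries a cyanomethyl group, C9 is a methylene end bonded to the ring oxygen O1, and C7 is the carbonyl carbon. The molecule holds one four-membered ring. Here is the whole step: `N#CC[C@H:8]1[CH2:9][O:1][C:7]1=O>>N#CC[CH:8]=[CH2:9].O=[C:7]=[O:1]`. The step drawn here, read from left to right, is a loss of carbon dioxide from a beta-lactone ([2+2] cycloreversion to an alkene). The bonds C8-C7 and C9-O1 break, C8-C9 rises to a double bond, and O1-C7 rises to a double bond.

What could you say from the structures alone? The forecaster reasoned that the nitrile of the cyanomethyl group stands one carbon away from the new double bond. It concluded that this group should do little to the barrier. The forecaster expected a barrier close to that of the bare lactone. It reasoned that two strong sigma bonds must be broken in a rigid ring with poor orbital alignment. For the overall balance, the forecaster argued that opening the small ring and forming carbon dioxide would outweigh the sigma bonds lost. It expected a clearly downhill step, with the cyanomethyl group changing that balance very little.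

So how high is the climb? One convention first: energies are given in electronic energy at ωB97M-V/def2-TZVP//B3LYP-D3(BJ)/def2-SVP in the gas phase, unless something else is named, and a barrier is counted from the reactant at its lowest located minimum. For this saddle point the calculation finds a barrier in electronic energy above the reactant at its lowest located minimum at ωB97M-V/def2-TZVP//B3LYP-D3(BJ)/def2-SVP in the gas phase that comes to 44.3 kcal/mol. The blind forecast of 42.0 kcal/mol for the barrier in electronic energy above the reactant at its lowest located minimum at ωB97M-V/def2-TZVP//B3LYP-D3(BJ)/def2-SVP in the gas phase was 2.3 kcal/mol too low.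

Now climb the ladder of energies, one rung at a time. The next rung is a barrier in electronic energy with zero-point energy above the reactant at its lowest located minimum at ωB97M-V/def2-TZVP//B3LYP-D3(BJ)/def2-SVP in the gas phase that comes to 41.4 kcal/mol. Above it stands a barrier in enthalpy above the reactant at its lowest located minimum at ωB97M-V/def2-TZVP//B3LYP-D3(BJ)/def2-SVP in the gas phase that comes to 41.7 kcal/mol. The free energy of activation is the free energy of the saddle point minus that of the reactant. The ladder reaches it with a barrier in free energy (harmonic, 1 atm) above the reactant at its lowest located minimum at ωB97M-V/def2-TZVP//B3LYP-D3(BJ)/def2-SVP in the gas phase that comes to 41.0 kcal/mol. Then you meet a barrier in free energy (low modes after Grimme, 1 atm) above the reactant at its lowest located minimum at ωB97M-V/def2-TZVP//B3LYP-D3(BJ)/def2-SVP in the gas phase that comes to 41.1 kcal/mol. The last two rungs are a barrier in free energy (harmonic, 1 M) above the reactant at its lowest located minimum at ωB97M-V/def2-TZVP//B3LYP-D3(BJ)/def2-SVP in the gas phase that comes to 41.0 kcal/mol and a barrier in free energy (low modes after Grimme, 1 M) above the reactant at its lowest located minimum at ωB97M-V/def2-TZVP//B3LYP-D3(BJ)/def2-SVP in the gas phase that comes to 41.1 kcal/mol.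

Now keep the geometries and change the method. With the saddle point and the minima on both sides kept as optimised at B3LYP-D3(BJ)/def2-SVP, the barrier in electronic energy above the reactant at its lowest located minimum in the gas phase comes to 40.3 kcal/mol at B3LYP-D3(BJ)/def2-SVP, 45.5 kcal/mol at M06-2X/def2-TZVP, 43.8 kcal/mol at ωB97X-D/6-311+G(d,p) and 44.3 kcal/mol at ωB97M-V/def2-TZVP. What does each change of method do to the barrier? Going from B3LYP-D3(BJ)/def2-SVP to M06-2X/def2-TZVP//B3LYP-D3(BJ)/def2-SVP, in electronic energy in the gas phase, raises the barrier, counted from the reactant at its lowest located minimum, by 5.2 kcal/mol. Going from B3LYP-D3(BJ)/def2-SVP to ωB97X-D/6-311+G(d,p)//B3LYP-D3(BJ)/def2-SVP, in electronic energy in the gas phase, raises the barrier, counted from the reactant at its lowest located minimum, by 3.5 kcal/mol.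

And where does the step lead? The path closes with a reaction energy of -13.2 kcal/mol in electronic energy between the minima at the two ends of the path at ωB97M-V/def2-TZVP//B3LYP-D3(BJ)/def2-SVP in the gas phase. The geometry's own method gives a reaction energy of -14.8 kcal/mol in electronic energy between the minima at the two ends of the path at B3LYP-D3(BJ)/def2-SVP in the gas phase. One more count remains, a reaction energy of -11.7 kcal/mol in electronic energy between the separate, relaxed molecules of the two sides at ωB97M-V/def2-TZVP//B3LYP-D3(BJ)/def2-SVP in the gas phase. The blind forecast of -13.0 kcal/mol for the reaction energy in electronic energy between the separate, relaxed molecules of the two sides at ωB97M-V/def2-TZVP//B3LYP-D3(BJ)/def2-SVP in the gas phase was 1.3 kcal/mol too low, which counts as a hit.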